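For the step `C1CC1[N+:3](=[CH2:6])[O-:4].Cl[C:5]#[CH:1]>>Cl[C:5]1=[CH:1][O:4][N:3](C2CC2)[CH2:6]1`, how high is the barrier, how long are the forming bonds at the transition state, and where on the path does that transition state stand?

The forecaster reasoned that the chlorine on C5 should lower the empty orbital of the alkyne and polarize its triple bond. As drawn, from left to right, this step is a 1,3-dipolar cycloaddition of a nitrone to an alkyne. Partner A is `[CH2:6]=[N+:3]([O-:4])C1CC1`, which bears N3, O4 and C6, and partner B is `[CH:1]#[C:5]Cl`, which bears C1 and C5. The forecaster judged that the cyclopropyl group on N3 should raise the filled orbital of the nitrone slightly. Both effects should reduce the barrier, but the alkyne was expected to stay relatively unactivated, and a concerted addition onto a triple bond should carry a distortion penalty. The forecaster judged the balance of these effects and arrived at one figure for the barrier.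

The forecaster argued that the chlorine would make C5 the more electrophilic terminus and would stabilize partial negative charge there. It reasoned that C6-C5 should therefore be further advanced at the transition state than O4-C1. The forecaster inferred a shorter distance for C6-C5 than for O4-C1 at the transition state. The forecaster expected a strongly exothermic step, with pi bonds traded for sigma bonds and a ring. It concluded that the transition state should be reached early, with both bonds still long relative to their final values.

The calculation locates a saddle point with a single imaginary frequency of 423i cm-1, and the path has a single stage. The reacting atoms at this saddle point form a ring of five atoms. The optimised geometry has a C6-C5 distance of 2.15 Å at the transition state, and the path ends with a C6-C5 distance of 1.51 Å at the product end of the path. The blind forecast of 2.20 Å for C6-C5 at the transition state was 0.05 Å too long, which counts as a hit. Turning to the oxygen, the saddle point has an O4-C1 distance of 2.19 Å, and the finished ring has an O4-C1 distance of 1.36 Å at the product end of the path. The blind forecast of 2.40 Å for O4-C1 at the transition state was 0.21 Å too long.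

Bond orders are Wiberg bond orders in the IAO basis and charges are IAO charges, at B3LYP-D3(BJ)/def2-SVP. How far have these bonds come at the saddle point? The two forming bonds carry a C6-C5 bond order of 0.35 at the transition state and an O4-C1 bond order of 0.29. Among the bonds already present in the partners, the same point shows a C6-N3 bond order of 1.39, a C5-C1 bond order of 2.47 and an N3-O4 bond order of 1.25. Of the stretching of the two forming bonds in the imaginary mode, C6-C5 makes up 75%. Charge also moves between the partners: partner A has given up 0.08 e of charge at the transition state, and partner B has taken up 0.08 e of charge at the transition state. C6-C5 has covered 35% of the way to its product bond order at the transition state, and O4-C1 has covered 25% of the way to its product bond order. The two forming bonds have made 30% of their change in bond order on average. The blind forecast that the transition state would be early holds: the transition state is early.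

That leaves the energy. Energies are given in electronic energy at ωB97M-V/def2-TZVP//B3LYP-D3(BJ)/def2-SVP in the gas phase and a barrier is counted from the separated molecules, unless something else is named. Between the two ends of the step lies a -55.4 kcal/mol reaction energy between the separate, relaxed molecules of the two sides, in electronic energy at ωB97M-V/def2-TZVP//B3LYP-D3(BJ)/def2-SVP in the gas phase. The cost of reaching the transition state splits into distortion and interaction. The 10.8 kcal/mol of electronic energy to distort partner A, the 12.0 kcal/mol of electronic energy to distort partner B and the electronic interaction energy of -13.6 kcal/mol between them add up to the barrier of 9.2 kcal/mol in electronic energy above the separated molecules at B3LYP-D3(BJ)/def2-SVP in the gas phase. Now the height of the barrier across the methods. On the geometries optimised at B3LYP-D3(BJ)/def2-SVP, the saddle point's and those of the minima on both sides, the barrier in electronic energy above the separated molecules in the gas phase comes to 9.2 kcal/mol at B3LYP-D3(BJ)/def2-SVP, 10.8 kcal/mol at M06-2X/6-31G(d), 8.0 kcal/mol at PBE0-D3(BJ)/def2-SVP, 11.4 kcal/mol at PBE0-D3(BJ)/def2-TZVP and 14.1 kcal/mol at ωB97M-V/def2-TZVP. The blind forecast of 13.0 kcal/mol for the barrier in electronic energy above the separated molecules at ωB97M-V/def2-TZVP//B3LYP-D3(BJ)/def2-SVP in the gas phase was 1.1 kcal/mol too low, which counts as a hit.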